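On seeing the structures, the forecaster pictured the carboxy carbon sliding across the nitrogen chain toward the amino nitrogen. Let us put the molecule on the board so we can follow that thought. We start from `C[N:7](C)/[N:4]=[N:8]\[C:3](=O)O`. N7 carries two methyl groups and is joined to N4. N4 is doubly bonded to N8. N8 is joined to C3, the carbon of the carboxy group. On the right-hand side we have `C[N:7](C)[C:3](=O)O` and `[N:8]#[N:4]`. Reading one side against the other, N7-C3 forms, C3-N8 breaks and N7-N4 breaks, and the two inner nitrogen atoms leave as dinitrogen.

Now the reasoning. The forecaster thought of the lone pair on N7 as the nucleophile and of C3 as a good acceptor for it. It reasoned that the departing dinitrogen would be the best possible leaving group, and that this pull should ease the climb. The forecaster argued that the nitrogen framework would have to bend severely to close the ring, and that two bonds would have to be partly broken before the new one is well made. A climb that costs real energy was therefore expected. For the geometry, the forecaster expected C3-N8 to be stretched beyond a normal single bond. It thought that N7-N4 would be the weaker bond, and that it should be stretched to a shorter distance than C3-N8. The forecaster reasoned that both breaking bonds would be roughly midway in their stretch and the forming bond only partly made. It assumed that the energy released would not push the saddle point toward the reactant side, and it guessed a central transition state.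

We turn to the calculation, geometry to begin with. At the saddle point the reacting atoms form a ring of four atoms. The carbon-nitrogen bond that has to go starts with C3-N8 at 1.39 Å at the reactant end of the path, and the optimised saddle point has C3-N8 at 1.66 Å at the transition state. The forecast of 1.95 Å for C3-N8 was 0.29 Å too long. The nitrogen-nitrogen bond opposite it starts with N7-N4 at 1.32 Å at the reactant end of the path, and in the ring we find N7-N4 at 1.74 Å at the transition state. On this distance, the forecast of 1.80 Å for N7-N4 was 0.06 Å too long, which counts as a hit. But the guess that N7-N4 would be shorter than C3-N8 at the saddle point does not hold. The new bond closes the ring with N7-C3 at 1.75 Å, on its way to N7-C3 at 1.36 Å at the product end of the path.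

How far has each bond come? A word on the bookkeeping: the bond orders are of Wiberg's kind, in the IAO basis and the charges are IAO charges, at B3LYP-D3(BJ)/def2-SVP. By that measure, N7-C3 has made 49% of its change in bond order at the transition state, and C3-N8 has made 45% of its change in bond order. For the third bond, N7-N4 has made 48% of its change in bond order. The ring also shows a synchronicity of 0.97 at the transition state. Where that puts the saddle point along the path: the blind forecast that the transition state would be central holds: the saddle point is central.

That leaves the height. Our convention: unless something else is named, an energy here is an electronic energy at ωB97M-V/def2-TZVP on geometries from B3LYP-D3(BJ)/def2-SVP in the gas phase, and a barrier is counted from the minimum at the reactant end of the path. The path ends with a reaction energy in electronic energy between the minima at the two ends of the path at ωB97M-V/def2-TZVP//B3LYP-D3(BJ)/def2-SVP in the gas phase that comes to -76.4 kcal/mol. For the climb into the ring the calculation gives a barrier of 26.0 kcal/mol in electronic energy above the minimum at the reactant end of the path at ωB97M-V/def2-TZVP//B3LYP-D3(BJ)/def2-SVP in the gas phase. The blind forecast of 33.0 kcal/mol for the barrier in electronic energy above the minimum at the reactant end of the path at ωB97M-V/def2-TZVP//B3LYP-D3(BJ)/def2-SVP in the gas phase was 7.0 kcal/mol too high.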